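Which bonds have to be made and broken in the reaction `COC(OC)[C:5](=[C:10]=[O:1])[C:8](C)=[O:2].FC(F)(F)[CH:4]=[O:7]>>COC(OC)[C:5]1=[C:8](C)[O:2][C@@H:4](C(F)(F)F)[O:7][C:10]1=[O:1]`, and how far does its barrier depend on the way it is computed? The step drawn here, read from left to right, is a [4+2] cycloaddition of an alpha-oxoketene with a carbonyl compound to a 1,3-dioxin-4-one.

O2-C4 and C10-O7 have to be made: these are the two new bonds of the step. No bond breaks as drawn. C4-O7 drops to a single bond, O2-C8 drops to a single bond and C5-C10 drops to a single bond, while C8-C5 rises to a double bond.

The alpha-oxoketene is `COC(OC)[C:5](=[C:10]=[O:1])[C:8](C)=[O:2]`. Its C5 bears a dimethoxymethyl group and is joined to two further carbons: the ketene carbon C10, which carries O1 and no other substituent, and the acetyl carbon C8, which carries a methyl group and O2. O2, C8, C5 and C10 thus form a chain of four atoms with O2 and C10 as its ends.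

The carbonyl compound is `[O:7]=[CH:4]C(F)(F)F`, an aldehyde. Its C4 bears one hydrogen and a trifluoromethyl group and is doubly bonded to O7. The two atoms of this carbonyl group join the two ends of the chain, C4 to O2 and O7 to C10. The dimethoxymethyl group, the methyl group and the trifluoromethyl group appear among none of the changing bonds.

The product holds a new six-membered ring made of O2, C4, O7, C10, C5 and C8. C4 now bears two ring oxygens, its hydrogen and the trifluoromethyl group, and it is drawn with one configuration. C10 now bears O1 and the ring oxygen O7.

Geometries from B3LYP-D3(BJ)/def2-SVP; on them electronic energies in the gas phase, barriers from the complex of the two partners. The two molecules first bind to a complex that lies 10.1 kcal/mol below them at B3LYP-D3(BJ)/def2-SVP; the saddle point lies above that complex and 3.0 kcal/mol below the separated molecules: hence the barriers here count from the complex. The depth of the complex is no sharp number here: in a double-zeta basis close partners borrow each other's basis functions, and that lowers both the complex and the transition state by a few kcal/mol against the separated molecules. The barrier of this step: 7.1 kcal/mol at B3LYP-D3(BJ)/def2-SVP; 9.7 kcal/mol at ωB97M-V/def2-TZVP; the move, +2.6 kcal/mol. The 248 steps of its class computed alike show +3.2 kcal/mol in the median for that change, eight of ten between +2.1 kcal/mol and +3.8 kcal/mol: this step lies inside that span. Add the class's median to a barrier at B3LYP-D3(BJ)/def2-SVP: in eight of ten or more of these steps the sum lay within 1.1 kcal/mol of the barrier at ωB97M-V/def2-TZVP; on a next step of the class allow for as much. This step's own sum, 10.3 kcal/mol, misses its barrier at ωB97M-V/def2-TZVP by 0.6 kcal/mol: within the allowance; with nothing added the two barriers lie 2.6 kcal/mol apart; this step is itself among the 248 steps counted.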